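How high is the barrier when a thienyl group hops from boron to palladium in our coupling? Here is the step, left side to right side.

`[Pd+:2](<-[OH:1][B-:5]([c:3]1cccs1)(O)O)(<-[P:4](c1ccccc1)(C)C)[c:6]1sc(nc1Cc1ccc(C)cc1)[C@H]1[C@@H]([C@@H](O)[C@H](O)[C@H](O1)CO)O>>[Pd:2]([c:6]1c(nc(s1)[C@@H]1O[C@H](CO)[C@@H](O)[C@@H]([C@H]1O)O)Cc1ccc(cc1)C)(<-[P:4](C)(C)c1ccccc1)([c:3]1cccs1)<-[OH:1][B:5](O)O`

The step is the transmetalation of an aryl boronate to palladium. Everything below comes from one calculated path. OrbMol v2 (a neural network potential) supplied energies and structures. Start with the left side. Pd2 carries a five-membered thiazole ring through C6, and the ring sulfur sits beside C6. The other ring carbon beside C6 holds a benzyl group with a methyl at its para position. The carbon between sulfur and nitrogen holds a six-membered sugar ring with one ring oxygen, three hydroxyls and a hydroxymethyl arm. Pd2 carries dimethylphenylphosphine through P4. The third atom drawn on Pd2 is O1, a hydroxyl oxygen that also sits on B5. Boron carries four groups: O1, two further hydroxyls and a thienyl ring, attached through C3, the carbon beside the ring sulfur. That thienyl ring is the group that moves, while the thiazole and the phosphine stay on the metal. Pd2-C3 forms and C3-B5 breaks. On the right side, Pd2 holds the thienyl ring, and B5 holds three oxygens, with O1 still on Pd2.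

The drawing leaves some things open. What fills the fourth site on Pd2 before the transfer? How far has the thienyl carbon travelled at the top, and how much of its tie to boron remains? Which atoms face each other on palladium there?

At the start C3 is bound to B5 and already reaches the fourth site on Pd2. Pd2-C3 passes from 2.33 Å at the outset to 2.13 Å at the top and to 2.05 Å at the finish. At the outset C3-B5 is 1.66 Å, at the top 1.98 Å. The angle Pd2-C3-B5 is 86° at the outset and 81° at the top. The sum of the three oxygen-boron-oxygen angles at B5 reads 342° at the top, against 329° at the outset and 360° at the finish. At the outset B5-O1 is 1.55 Å, at the top 1.49 Å, at the finish 1.40 Å. At the outset Pd2-O1 is 2.12 Å, at the top 2.14 Å. The potential imitates ωB97M-V in def2-TZVPD. At the top the four atoms on Pd2 pair off, C3 across from P4 and O1 across from C6.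

Now the energies. Numbers mean gas-phase electronic energy, measured from the first minimum, except where stated. The transfer has to cross a 7.3 kcal/mol barrier in electronic energy. The barrier belongs to a single starting conformer. With the thermal terms added, the path gives 7.6 kcal/mol as the free energy of activation at 298 K (Grimme's treatment of low modes). The step ends 8.9 kcal/mol below its start in electronic energy. In free energy at 298 K the end lies at -7.9 kcal/mol against the start. That leaves 16.2 kcal/mol in electronic energy for the reverse step. This is one step of the cycle, from a complex taken as formed.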